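Colleagues, let us stand where the forecaster stood. It could see the drawn structures, the bonds marked to change, the level and the medium, and it could see no number from the calculation. Here is the reaction as we write it on the board: `Nc1cc2c(cc1)NC(=O)/[C:6]2=[CH:4]/[c:7]1[cH:8]cc(Br)o1.F[C:9](F)F>>F[C:9](F)([C@@H:8]1[C:7](/[CH:4]=[C:6]2\c3cc(N)ccc3NC2=O)OC(Br)=C1)F`.

The change drawn is an attack of a small carbon radical at a carbon of a five-membered aromatic ring.

Let us read the labels. The substrate has a five-membered ring with one oxygen in it. C7 and C8 are neighbours in that ring. C8 carries a hydrogen, and C7 carries C4, which is joined by a double bond to C6, a member of the lactam ring. The trifluoromethyl radical brings C9. In the product C8 bears both that hydrogen and the trifluoromethyl group, and C7 is drawn as the radical carbon. C8-C9 is the one bond that forms.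

Now we retell the forecaster's reasoning. The forecaster reasoned that this ring had little stabilisation to lose on attack at C8. It reasoned that the new bond would be strong. The forecaster expected the unpaired electron to land on C7 beside the ring oxygen. It pictured that electron spreading through the alkene from C4 to C6 and on into the lactam and aryl framework. The forecaster argued that the remote amino group would make the conjugated system richer in electrons. It reasoned that charge transfer to the strongly electrophilic radical should lower the barrier further. The bromine should have only a small effect at its distance from C8. The step should be clearly exergonic, and the transition state should be early. In the forecaster's view the free-energy barrier would be dominated by the entropy cost of bringing two molecules together. The forecaster expected the forming bond to remain long at that early transition state.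

For energies we turn to the calculation: gas-phase free energy (low modes treated after Grimme, 1 atm and 298 K) is meant, measured from the separated molecules. Behind energies and coordinates stands OrbMol v2, a neural network potential.

The step costs a 14.1 kcal/mol barrier. The blind guess of 12.0 kcal/mol for the barrier proved 2.1 kcal/mol too low. Beside it we write a reaction energy that comes to -25.7 kcal/mol between the separate, relaxed molecules of both sides. The barrier rests on one initial conformer.

Next we take the geometry, starting with the bonds of the conjugated chain. In the ring we have C7-C8 of length 1.36 Å at the path's reactant end, C7-C8 at 1.38 Å at the saddle and C7-C8 at 1.51 Å at the product end. The link between the ring and the alkene gives C4-C7 at 1.44 Å at the reactant end of the path, C4-C7 at 1.42 Å in the transition state and C4-C7 at 1.35 Å at the path's product end. For the alkene bond itself we write C6-C4 at 1.34 Å in the path's first minimum, C6-C4 at 1.34 Å at the transition state and C6-C4 at 1.40 Å at the product end of the path.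

The new bond remains, and on the board go C8-C9 at 1.52 Å at the path's end and C8-C9 at 2.36 Å in the transition structure. The forecast of 2.33 Å for C8-C9 proved 0.03 Å too short. The potential imitates ωB97M-V with def2-TZVPD. The energy of the separated reactants was raised by four tenths of a kcal/mol, a shift fitted to DFT on like steps.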